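Which bonds have to be made and which have to give way in `CC(C)[CH:4]=[C:3]=O.Fc1cc(F)cc([CH:6]=[O:5])c1>>CC(C)[C@H:4]1[C:3](=O)[O:5][C@H:6]1c1cc(F)cc(F)c1`? Two bonds form: C4-C6 forms and C3-O5 forms. C4-C3 drops to a single bond, and C6-O5 drops to a single bond. Does any bond break outright? None does: C4 stays joined to C3, and C6 stays joined to O5.

Now read the partners. On the left stands a ketene. C3 is its central carbon, with one double bond to C4 and one to an oxygen that carries no label, and C4 bears a hydrogen and an isopropyl group. Beside it stands an aldehyde. C6 is the carbonyl carbon and O5 its oxygen, and C6 bears a hydrogen and a phenyl ring with fluorine at both meta positions.

What does each labelled atom have to do? Count its neighbours. C3 has two in the reactant and three in the product, and O5 is the new one. C4 has three and then four, and C6 is the new one. C6 has three and then four, and C4 is the new one. O5 has one and then two, and C3 is the new one.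

What do you get at the end? Walk round the product: C3, O5, C6, C4 and back to C3. The product as drawn is a lactone with a four-membered ring, and that ring holds three carbons and one oxygen. The unlabelled oxygen stays doubly bonded to C3, so C3 is now the carbonyl carbon of the lactone. The isopropyl group stays on C4, the fluorinated phenyl ring stays on C6, and each of these two atoms keeps its hydrogen. In the drawn product C4 and C6 are stereocentres.

How high is the pass between these two ends?

Each number in a solvent rests on single points at the gas-phase geometries, in electronic energy at B3LYP-D3(BJ)/def2-SVP, and is set against the gas phase; the barrier is counted from the complex of the two partners; up to 0.5 kcal/mol counts as about the same. The calculation finds a barrier of 24.6 kcal/mol in the gas phase. In the conductor-like model acetonitrile lowers the barrier by 0.2 kcal/mol and toluene lowers it by 0.1 kcal/mol: both count as about the same as in the gas phase. In SMD acetonitrile lowers the barrier by 0.6 kcal/mol and toluene lowers it by 0.3 kcal/mol: the second counts as about the same as in the gas phase. For each solvent the two continuum models, the conductor-like one and SMD, give barriers within 0.5 kcal/mol of each other. Charges are IAO charges. The labelled atoms are C3, the central carbon of the ketene, C4, its carbon with the isopropyl group, C6, the carbonyl carbon of the aldehyde, and O5, the oxygen of that carbonyl, and at them C4-C6 forms, C3-O5 forms, C4-C3 drops to a single bond and C6-O5 drops to a single bond. The labelled atoms bear about as much charge, whatever its sign, at the transition state as at the reactant end of the path. In every 100 steps computed alike whose labelled atoms bear about as much charge, signs aside, at the transition state, acetonitrile in the conductor-like model lowers the barrier in 51, raises it in 16 and leaves it about the same in 33: this step belongs to the 33 with about the same barrier; in SMD acetonitrile lowers this step's barrier.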